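The question is how high the barrier of the step `CC[N:6]=[N+:1]=[N-:8].C[C:3](C1CC1)=[CH2:5]>>CC[N:6]1[N:1]=[N:8][C@:3](C)(C2CC2)[CH2:5]1` is, and how its value depends on the kind of energy and on the starting point of the count.

In the azide, N6 carries the ethyl group, N1 is the central nitrogen and N8 the terminal one. In the alkene, C3 carries a methyl group and a cyclopropyl group, while C5 is a bare methylene end. Two bonds form, N6-C5 and N8-C3. C5-C3 drops to a single bond. N6-N1 drops to a single bond as well. The drawn product is a five-membered ring. The step drawn here, read from left to right, is a 1,3-dipolar cycloaddition of an azide to an alkene.

The forecaster reasoned that neither the methyl nor the cyclopropyl group should be a strong activator. The barrier should then be ordinary for an alkyl azide adding to an unactivated alkene. A bond to a carbon that becomes quaternary should add to that barrier. The cyclopropyl group might offset part of that addition. For the overall energy, the forecaster reasoned that trading two pi bonds for two sigma bonds should release energy. It thought the quaternary centre and the ethyl group on N6 should limit the energy released.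

What follows is electronic energy at ωB97M-V/def2-TZVP on geometries from B3LYP-D3(BJ)/def2-SVP in the gas phase, with each barrier counted from the separated molecules, wherever nothing else is named. The calculation arrives at a 21.1 kcal/mol barrier at ωB97M-V/def2-TZVP//B3LYP-D3(BJ)/def2-SVP in the gas phase, in electronic energy, above the separated molecules. The blind forecast of 23.0 kcal/mol for the barrier in electronic energy above the separated molecules at ωB97M-V/def2-TZVP//B3LYP-D3(BJ)/def2-SVP in the gas phase proved 1.9 kcal/mol too high, which counts as a hit.

The first correction is zero-point energy, which leads to a 22.1 kcal/mol barrier at ωB97M-V/def2-TZVP//B3LYP-D3(BJ)/def2-SVP in the gas phase, in electronic energy with zero-point energy, above the separated molecules. Enthalpy comes next, with a 21.5 kcal/mol barrier at ωB97M-V/def2-TZVP//B3LYP-D3(BJ)/def2-SVP in the gas phase, in enthalpy, above the separated molecules. Free energy then brings a 35.0 kcal/mol barrier at ωB97M-V/def2-TZVP//B3LYP-D3(BJ)/def2-SVP in the gas phase, in free energy (harmonic, 1 atm), above the separated molecules. The treatment of low modes after Grimme gives each vibration an entropy between that of a harmonic oscillator and that of a free rotor, the softer the vibration the closer to the rotor, while zero-point energy and enthalpy stay harmonic. With that treatment the climb comes out as a 35.4 kcal/mol barrier at ωB97M-V/def2-TZVP//B3LYP-D3(BJ)/def2-SVP in the gas phase, in free energy (low modes after Grimme, 1 atm), above the separated molecules. The standard state is the last choice. Changing it gives a 33.1 kcal/mol barrier at ωB97M-V/def2-TZVP//B3LYP-D3(BJ)/def2-SVP in the gas phase, in free energy (harmonic, 1 M), above the separated molecules. Low modes after Grimme with that standard state give a 33.5 kcal/mol barrier at ωB97M-V/def2-TZVP//B3LYP-D3(BJ)/def2-SVP in the gas phase, in free energy (low modes after Grimme, 1 M), above the separated molecules.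

Each of these barriers starts from the separated molecules. The count can also start from the complex that the two partners form. From that complex the calculation reaches a 25.4 kcal/mol barrier at ωB97M-V/def2-TZVP//B3LYP-D3(BJ)/def2-SVP in the gas phase, in electronic energy, above the complex of the two partners. Counted from the complex of the two partners the barrier in electronic energy at B3LYP-D3(BJ)/def2-SVP in the gas phase is 6.4 kcal/mol higher than counted from the separated molecules. One caution: in a basis of this size each partner borrows the other's basis functions once the two are close, which lowers the complex and the transition state by a few kcal/mol against the separated molecules (basis-set superposition).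

What remains is where the step leads. The step shows a -32.5 kcal/mol reaction energy at ωB97M-V/def2-TZVP//B3LYP-D3(BJ)/def2-SVP in the gas phase, in electronic energy, between the separate, relaxed molecules of the two sides. The blind forecast of -24.0 kcal/mol for the reaction energy in electronic energy between the separate, relaxed molecules of the two sides at ωB97M-V/def2-TZVP//B3LYP-D3(BJ)/def2-SVP in the gas phase proved 8.5 kcal/mol too high. The path shows a -26.8 kcal/mol reaction energy at ωB97M-V/def2-TZVP//B3LYP-D3(BJ)/def2-SVP in the gas phase, in electronic energy, between the minima at the two ends of the path. The same path shows a -21.3 kcal/mol reaction energy at B3LYP-D3(BJ)/def2-SVP in the gas phase, in electronic energy, between the minima at the two ends of the path.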